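What bonds change in the step `C[C:4](C)=[N:2][CH:3](N)[OH:9]>>C[C:4](C)(/[N:2]=[CH:3]/N)[OH:9]`, how far is its barrier corrected, and what margin does a further step of its class call for?

The reactant `C[C:4](C)=[N:2][CH:3](N)[OH:9]` is an imine: C4 carries two methyl groups and a double bond to N2, and N2 has a single bond to C3, a carbon that holds one hydrogen, an amino group and the hydroxyl group of O9. A class here gathers steps in which the same bonds change; in this step a carbon-oxygen bond forms, a carbon-oxygen bond breaks, a carbon-nitrogen single bond becomes a double bond and a carbon-nitrogen double bond becomes a single bond; its fellow members are steps that start from one molecule, from a public data set, recomputed here. Of a structure only the changing bonds, and which of them have an atom in common, decide on membership; 9 non-hydrogen atoms is the largest member's size.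

N2 carries no hydrogen and stands between the two carbons that react. O9 lies one bond from C3 and three bonds from C4 along the chain. The amino nitrogen is bonded to C3 and stands outside the reacting atoms. The oxygen changes its carbon: C3-O9 breaks and C4-O9 forms. In the same step C4-N2 drops to a single bond and C3-N2 rises to a double bond. At the saddle point the reacting atoms C3, N2, C4 and O9 form a ring of four atoms. The product `C[C:4](C)([OH:9])/[N:2]=[CH:3]/N` is an amidine with a new C4-O9 bond: C4 now bears the hydroxyl group, two methyl groups and a single bond to N2, while C3 bears one hydrogen, the amino group and a double bond to N2.

In this class one molecule passes through the saddle point; level, geometries and harmonic frequencies: B3LYP-D3(BJ)/def2-SVP; an ideal gas, 298.15 K, 1 atm; barriers count from the minimum at the reactant end of the path. The Gibbs free energy of activation is the electronic barrier plus the changes in zero-point energy and thermal enthalpy, plus the entropy term, which is minus the temperature times the change in entropy. A correction of -1.3 kcal/mol leads from this step's barrier of 49.5 kcal/mol in electronic energy to 48.2 kcal/mol in free energy. 66 of this class's steps give a median correction of -1.5 kcal/mol; their middle four fifths span -2.9 kcal/mol to -0.5 kcal/mol; the step told here lies inside that range. With 1.5 kcal/mol taken off, the electronic barrier met the barrier in free energy within 1.4 kcal/mol in at least four of five counted steps; the same serves for a further step of the class. 49.5 kcal/mol less 1.5 kcal/mol leaves 48.0 kcal/mol; computed: 48.2 kcal/mol; the gap, 0.2 kcal/mol, lies inside the margin.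

How often such an estimate holds was counted on some computed cases of the class; for further cases it may hold less often.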